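Notes to self on this step, drawing first: `c1ccc([C:1]([CH:8]=[C:9]=[O:2])=[O:10])cc1.C[C:4](CC(F)F)=[O:5]>>C[C@:4]1(CC(F)F)[O:10][C:1](c2ccccc2)=[CH:8][C:9](=[O:2])[O:5]1`.

As drawn, from left to right, this step is a [4+2] cycloaddition of an alpha-oxoketene with a carbonyl compound to a 1,3-dioxin-4-one.

Bonds to make: O10-C4 and C9-O5, each joining one reactant to the other. Bonds to break outright: none, and every atom of the two reactants ends up in the product.

Left side, the alpha-oxoketene `c1ccc([C:1]([CH:8]=[C:9]=[O:2])=[O:10])cc1`: a ketene chain of C8, C9 and O2, with a benzoyl group on C8. The carbonyl of that benzoyl group is C1 and O10, and its phenyl ring stands on C1. C8 carries one hydrogen.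

Also on the left, the ketone `C[C:4](CC(F)F)=[O:5]`: its carbonyl is C4 and O5. C4 bears a methyl group and a difluoroethyl group, with both fluorines on the end carbon of that chain.

Right side, one molecule, `C[C@@]1(CC(F)F)OC(=O)C=C(c2ccccc2)O1`, with a new six-membered ring.

Going through the new connections: O10, the benzoyl oxygen, bonds to the ketone carbon C4, and O5, the ketone oxygen, bonds to the central ketene carbon C9. C4-O5 drops to a single bond, and O10-C1 drops to a single bond. C8-C9 also drops to a single bond, while C1-C8 rises to a double bond.

C9 ends as an ester carbon, with O2 as its carbonyl oxygen and O5 as its single-bonded oxygen. C4 ends bonded to both O5 and O10 and is drawn as a stereocentre with one configuration.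

Energies, geometries and harmonic frequencies alike come from B3LYP-D3(BJ)/def2-SVP, gas phase; in this class two molecules become one; for both reaction energies the reactant side's energy is taken off the product side's: a difference between the separate, relaxed molecules of the two sides; free energies are for ideal gases at 298.15 K, each species at 1 atm. This step's reaction energy: -31.7 kcal/mol in electronic energy, -11.2 kcal/mol in free energy; the correction is +20.5 kcal/mol. The entropy term alone comes to +17.0 kcal/mol: the product is one molecule where two moved and turned freely, and that motion is now vibration; the rest of the correction, +3.5 kcal/mol, is zero-point energy and thermal enthalpy. Class aside, over 22,021 computed steps in which two molecules become one, none larger than 28 non-hydrogen atoms, the middle one of the corrections is +18.1 kcal/mol; four in five stay between +16.1 kcal/mol and +19.7 kcal/mol; for a step whose class is not counted, that gives: electronic reaction energy plus 18.1 kcal/mol, margin 2.0 kcal/mol. That count is mostly of cycloadditions, though, and a whole class of any kind can lie outside its margin, often at about 15 kcal/mol. Narrowed to this class (473 counted steps) the median correction is +19.7 kcal/mol and four in five fall between +18.8 kcal/mol and +20.5 kcal/mol; the step told here stands at the upper end of that range. For a further step of the class: add 19.7 kcal/mol to its electronic reaction energy to obtain the one in free energy; margin 0.9 kcal/mol, that range's farthest reach from its median; the two margins come from how far the corrections scatter; the error of the level itself is in neither. Here the rule by the count of molecules yields -13.6 kcal/mol and the calculation -11.2 kcal/mol: a gap of 2.4 kcal/mol, outside that rule's margin of 2.0 kcal/mol. The class's rule, worked likewise: -31.7 kcal/mol plus 19.7 kcal/mol gives -12.0 kcal/mol, 0.8 kcal/mol from the computed -11.2 kcal/mol, inside the class's margin of 0.9 kcal/mol; here the class's rule comes nearer.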